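`CS[c:3]1o[cH:1][cH:6][cH:2]1.CC(=O)OC[CH:9]=[O:8]`

We have two bonds to make, C1-C9 and C3-O8, and here they are on the board for the acetoxymethyl member: `CS[c:3]1o[cH:1][cH:6][cH:2]1.CC(=O)OC[CH:9]=[O:8]>>CS[C@:3]12O[C@H:1]([CH:6]=[CH:2]1)[C@@H:9](COC(C)=O)[O:8]2`. Reading the drawing, C9-O8, C1-C6 and C2-C3 each drop to a single bond, and C6-C2 rises to a double bond. C3 carries the sulfur, and C1 sits across the ring oxygen from it.

Now the one change we are making. The ring partner `CSc1ccco1` stays as it is, and only the aldehyde differs: `CC(=O)OC[CH:9]=[O:8]` in one reaction, `[O:8]=[CH:9]C(F)F` in the other. The acetoxymethyl or difluoromethyl group stands directly on C9, an atom that gains a bond, and O8 is the next atom along. That gives us two open questions. How high is the barrier with each group? And what, if anything, looks different at the two new bonds once the reacting atoms have come together?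

Let us fix the convention for the energies: unless the sentence names something else, read every energy as electronic energy at ωB97M-V/def2-TZVP on geometries from B3LYP-D3(BJ)/def2-SVP in the gas phase and every barrier as measured from the separated molecules. The members are compared by their exo transition states, and the endo ones are left out. In the calculation, going from the difluoromethyl member to the acetoxymethyl member raises the barrier in electronic energy above the separated molecules at ωB97M-V/def2-TZVP//B3LYP-D3(BJ)/def2-SVP in the gas phase by 5.6 kcal/mol, from 13.6 kcal/mol to 19.2 kcal/mol.

We turn to the two transition states and take the new bonds one at a time. To talk about progress, by bond order is meant the Wiberg bond order in the IAO basis, at B3LYP-D3(BJ)/def2-SVP. We start at C1-C9, the bond on the carbon that carries the group. Is its length any different between the two members, and how far has each new bond come? The two members are about the same in the C1-C9 distance, the share of its change in bond order that C1-C9 has made and the share of its change in bond order that C3-O8 has made, all at the transition state. That leaves the length of the other new bond. In the optimised structures, C3-O8 at the transition state of the acetoxymethyl member, 2.12 Å, is shorter than that bond at the transition state of the difluoromethyl member, 2.16 Å.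

Which of the two new bonds has come further within each member? At the transition state of the difluoromethyl member, C1-C9 is further along than C3-O8, and at the transition state of the acetoxymethyl member, C3-O8 is less advanced than C1-C9. And where along the path does the saddle point sit? The transition state is central in both members.

Where does each reaction end? We draw the two products, `CS[C@@:3]12[CH:2]=[CH:6][C@@H:1](O1)[C@@H:9](COC(C)=O)[O:8]2` for the acetoxymethyl member and `CS[C@:3]12[CH:2]=[CH:6][C@H:1](O1)[C@H:9](C(F)F)[O:8]2` for the difluoromethyl member, each with C1-C9 and C3-O8 in place. The reaction energy in electronic energy between the separate, relaxed molecules of the two sides at ωB97M-V/def2-TZVP//B3LYP-D3(BJ)/def2-SVP in the gas phase for the difluoromethyl member, -6.3 kcal/mol, is lower than that for the acetoxymethyl member, -1.1 kcal/mol.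

We write the pair of barriers up once again at the end of the board: the barrier in electronic energy above the separated molecules at B3LYP-D3(BJ)/def2-SVP in the gas phase for the difluoromethyl member, 10.1 kcal/mol, is lower than that for the acetoxymethyl member, 16.1 kcal/mol.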